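The reactant `C[CH2:1]CC(C)(N)[CH:3]=[O:2]` is an open-chain aldehyde. Its carbonyl carbon C3 is bonded to a quaternary carbon that bears a methyl group and an amino group, and from that same carbon a methylene group runs on to C1. C1 is a saturated carbon that carries a methyl group and the hydrogen H1. With labels the reactant is written `CC(N)(C[CH2:1]C)[CH:3]=[O:2]`, and the product `C[CH:1]1CC(C)(N)[CH:3]1[OH:2]` is a cyclobutanol. To get from one to the other, the bond C1-C3 forms and closes the carbocycle, O2-H1 forms as the hydroxyl bond, C1-H1 breaks, and C3-O2 drops to a single bond. C1, C3, O2 and H1 are the reacting atoms, and at the saddle point they form a ring of four atoms.

What would one expect from these structures alone? The forecaster reasoned that the hydrogen leaves an ordinary alkyl carbon with nothing next to it that could support the character developing there. It reasoned further that the new carbon-carbon bond has to close a small ring, and it expected both features to make the barrier very high. The forecaster thought that the substituents on the quaternary carbon and the methyl group on C1 would help, but it judged that neither effect would count for much. On timing, the forecaster pictured the hydrogen transfer to oxygen as the event that would come first, and it expected the carbon-carbon bond to shorten decisively only afterwards. The hydrogen should then be largely transferred at the saddle point, with the ring closure expected as a separate collapse behind it. The forecaster concluded that the transition state would be late and that the path would run in two stages.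

Two conventions are needed to follow the computed path. For the energies, barriers are counted from the minimum at the reactant end of the path; unless something else is named they are given in electronic energy, in the gas phase, at B3LYP-D3(BJ)/def2-SVP. For the bonding, charges are IAO charges and bond orders are Wiberg bond orders in the IAO basis.

A first look at the four reacting atoms is taken on the reactant side of the path, with attention to the distance from H1 to the oxygen and to the separation of the two carbons: 26% into the stretch of the path in which the bonds change, the electronic energy at B3LYP-D3(BJ)/def2-SVP in the gas phase stands at 47.5 kcal/mol above the minimum at the reactant end of the path; C1-C3 is 2.08 Å long (bond order 0.11), O2-H1 is 1.80 Å long (0.01), C1-H1 is 1.08 Å long (0.76).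

The next thing to look at is the top of the profile, and where it lies. In the calculation, the transition state lies at 67% of the stretch of the path in which the bonds change. The same three bonds can be inspected there: 67% into the stretch of the path in which the bonds change, the electronic energy at B3LYP-D3(BJ)/def2-SVP in the gas phase stands at 83.6 kcal/mol above the minimum at the reactant end of the path; C1-C3 is 1.89 Å long (bond order 0.50), O2-H1 is 1.34 Å long (0.24), C1-H1 is 1.44 Å long (0.24). The hydrogen is thus less fully transferred to oxygen at the saddle point than the forecaster expected. Two statements on the relative progress of the bonds are available at this geometry. At the transition state, C1-H1 is further along than C1-C3. Likewise, at the transition state, O2-H1 is less advanced than C1-H1.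

The height of the profile comes out as a barrier of 83.6 kcal/mol in electronic energy above the minimum at the reactant end of the path at B3LYP-D3(BJ)/def2-SVP in the gas phase. On the same geometries, the second functional yields a barrier of 82.9 kcal/mol in electronic energy above the minimum at the reactant end of the path at ωB97M-V/def2-TZVP//B3LYP-D3(BJ)/def2-SVP in the gas phase. Regarding this height, the blind forecast of 68.0 kcal/mol for the barrier in electronic energy above the minimum at the reactant end of the path at B3LYP-D3(BJ)/def2-SVP in the gas phase was 15.6 kcal/mol too low.

The remaining questions concern position, sequence and shape. On the placement of the saddle point, the blind forecast that the transition state would be late does not hold: judged by how far the bond changes have come, the transition state is central. The forecast that O2-H1 would change before C1-C3 along the path is one that the numbers lean against: they put C1-C3 ahead of O2-H1, though not by enough on every measure for a firm call. As to the form of the path as a whole, the forecast that the path would run in two stages does not hold: along the path the bonds change in one stage.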